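`CC[C:8]#[N+:6][CH2-:3].CC[CH:9]=[C:2](C)C>>CC[C:8]1=[N:6][CH2:3][C:2](C)(C)[C@H:9]1CC`

`CC[C:8]#[N+:6][CH2-:3].C[C:2](C)=[CH:9]C(F)F>>CC[C:8]1=[N:6][CH2:3][C:2](C)(C)[C@H:9]1C(F)F`

One class holds both reactions shown: taken from left to right as drawn, either one is a 1,3-dipolar cycloaddition of a nitrile ylide to an alkene.

The single change between the two reactions is the group on C9: an ethyl group in the ethyl member, a difluoromethyl group in the difluoromethyl member. On the left-hand side of each reaction stand two separate molecules. One is the nitrile ylide, in which the methylene carbon C3, with a formal negative charge, is bonded to N6, which has a formal positive charge and a triple bond to C8; C8 bears an ethyl group. The other is the alkene, with its double bond between C9 and C2; C2 bears two methyl groups, and C9 bears a hydrogen and the varied group. On the right-hand side stands one molecule, a five-membered ring of C8, N6, C3, C2 and C9 with no formal charges. In both reactions the C8-C9 bond and the C3-C2 bond form. The C9-C2 double bond drops to a single bond, and the triple bond between C8 and N6 is a double bond in the ring. The varied group is attached directly to C9, an atom whose bonds change: on the left to an alkene carbon, on the right to a ring carbon bonded to C8 and C2.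

Both reaction energies are defined alike: the difference between the separate, relaxed molecules of the two sides, with the left-hand side subtracted; which member has the lower, that is the more negative, reaction energy is said only for differences above 1.0 kcal/mol; reactants and products keep the structures optimised at B3LYP-D3(BJ)/def2-SVP, where their harmonic frequencies are computed as well; the level B3LYP-D3(BJ)/def2-SVP and the gas phase are common to the four reaction energies; the conditions behind a free energy are an ideal gas at 1 atm for each molecule, and 298.15 K; both reactions join two molecules into one; the entropy lost with the free motion of two molecules enters only the free energy, with a plus sign.

In electronic energy, -68.8 kcal/mol is computed as the reaction energy of the ethyl member, -72.4 kcal/mol as that of the difluoromethyl member, so that the difluoromethyl member lies 3.6 kcal/mol lower.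

The ethyl member has a reaction energy of -47.5 kcal/mol in free energy, the difluoromethyl member one of -51.4 kcal/mol: a difference of 3.9 kcal/mol, and the difluoromethyl member lies lower.

The difluoromethyl member's reaction energy less the ethyl member's equals the energy of an exchange on paper, in which the difluoromethyl member's reaction runs forwards and the ethyl member's backwards.

As the kind of energy changes, the ethyl member's reaction energy shifts by +21.3 kcal/mol, the difluoromethyl member's by +21.0 kcal/mol; the difference reads -3.6 kcal/mol in electronic energy and -3.9 kcal/mol in free energy and so changes by 0.3 kcal/mol.

The count for this class covers 328 pairs built from 315 reactions: by size, reaction energies shift by 19.5 kcal/mol in the median and differences change by 0.5 kcal/mol; eight in ten differences change by no more than 0.9 kcal/mol; a lower member is named in electronic energy in 225 pairs; in free energy that member stays lower in 198, gives way in none, and the call is too close in 27; this pair was itself counted for the class.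

For a pair of the class that was not counted, take the difference in free energy to be its value in electronic energy: within 0.9 kcal/mol of that value eight times out of ten; of the 225 ranked pairs the ranking survives in 198; a difference changes by 0.5 kcal/mol in the median, a reaction energy on its own shifts by 19.5 kcal/mol: at least twice as much; the counts compare one setting with the other and give no verdict on the harmonic treatment.

This pair's own difference changes by 0.3 kcal/mol between the two settings, within the rule's 0.9 kcal/mol; the ranking is the same both times: the difluoromethyl member lies lower in electronic energy and in free energy.

How often such an estimate holds was counted on some computed cases of the class; for further cases it may hold less often.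

The electronic reaction energies are better taken from ωB97M-V/def2-TZVP, which on the same geometries gives -76.3 kcal/mol for the ethyl member and -78.4 kcal/mol for the difluoromethyl member.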